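`FC(F)(F)[C:4]1=[C:1](C(F)(F)F)[C@@:8]2(c3ccco3)O[C@@H:5]1[CH:2]=[CH:9]2>>FC(F)(F)[c:4]1[c:1](C(F)(F)F)[c:8](-c2ccco2)o[cH:5]1.[CH:9]#[CH:2]`

`FC(F)[C@@:8]12O[C@@H:5]([CH:2]=[CH:9]1)[C:4](C(F)(F)F)=[C:1]2C(F)(F)F>>FC(F)[c:8]1o[cH:5][c:4](C(F)(F)F)[c:1]1C(F)(F)F.[CH:9]#[CH:2]`

As drawn, from left to right, either reaction is a retro-Diels-Alder loss of an alkyne from a 7-oxanorbornadiene to a furan.

Both reactions start from the same frame. In the 2-furyl member and in the difluoromethyl member, a six-membered carbon ring runs C8, C1, C4, C5, C2, C9, and one oxygen bridges C8 and C5. C1 and C4 are joined by a double bond, and each carries a trifluoromethyl group. C2 and C9 are joined by a second double bond, and each carries a hydrogen. C5 carries a hydrogen as well. No bond forms in either reaction as drawn. Two bonds break, C8-C9 and C5-C2. The two carbons C2 and C9 leave as acetylene, with C2-C9 rising to a triple bond. The remaining five atoms, C8, C1, C4, C5 and the oxygen, make up the furan ring of the product, in which C8-C1 and C4-C5 rise to double bonds and C1-C4 drops to a single bond. The trifluoromethyl groups stay on C1 and C4, and the hydrogen stays on C5. The one group that differs stands on C8, a bridgehead carbon that loses a bond in the reaction. The 2-furyl member has a furan ring attached there through a carbon next to that ring's oxygen, and the difluoromethyl member has a carbon bearing two fluorines and a hydrogen. That group stays on C8 and ends up on the product furan, next to the ring oxygen.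

At 1.0 kcal/mol or less a gap counts as too close to call; every barrier below is an electronic energy at B3LYP-D3(BJ)/def2-SVP; either member's barrier starts from the reactant at its lowest located minimum; each structure is the one optimised in the gas phase, and the solvent model is laid on it by a single point.

The 2-furyl member's barrier stands at 33.7 kcal/mol and the difluoromethyl member's at 37.0 kcal/mol in the gas phase; the 2-furyl member's is the lower by 3.3 kcal/mol.

In a conductor-like polarizable continuum model of acetonitrile, the 2-furyl member has a barrier of 33.6 kcal/mol and the difluoromethyl member one of 36.8 kcal/mol: the two lie 3.2 kcal/mol apart, and the 2-furyl member has the lower barrier.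

Set against the gas phase, the conductor-like model of acetonitrile moves the 2-furyl member's barrier by -0.1 kcal/mol and the difluoromethyl member's by -0.2 kcal/mol; the gap, the difluoromethyl member's barrier less the 2-furyl member's, goes from +3.3 kcal/mol to +3.2 kcal/mol: a move of 0.1 kcal/mol.

Across 202 counted pairs of 157 reactions in this class, the same change of medium moves a barrier by 0.2 kcal/mol in the median and a pair's gap by 0.3 kcal/mol, sizes without sign; eight of ten gaps move by 0.5 kcal/mol or less; counted over the 95 pairs whose gap is called in the gas phase: the same order in the conductor-like model of acetonitrile in 90, the other order in none, too close to call in 5; the count holds this pair too.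

For a further pair of this class, the gap in the conductor-like model of acetonitrile is estimated as the gap in the gas phase, plus or minus 0.5 kcal/mol in eight cases of ten; a single barrier moves no further here than a gap: 0.2 kcal/mol in the median against 0.3 kcal/mol; the 0.5 kcal/mol comes from the spread of the gaps' moves and holds nothing of the error of the continuum model.

This pair's gap moves by 0.1 kcal/mol, within the 0.5 kcal/mol that eight of ten keep; the pair's order holds: the 2-furyl member has the lower barrier in the gas phase and in the conductor-like model of acetonitrile.

How often such an estimate holds was counted on some computed cases of the class; for further cases it may hold less often.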